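In the step `Fc1ccccc1[C@H:5]1[CH:8]=[CH:7][CH2:2][N:9]=[N:4]1>>Fc1ccccc1/[CH:5]=[CH:8]\[CH:7]=[CH2:2].[N:9]#[N:4]`, C5 carries an ortho-fluorophenyl group and one hydrogen, and C2 is a methylene carbon with two hydrogens. C8 and C7, the carbon neighbours of these two atoms, bear one hydrogen each, and N4 and N9 bear none. As drawn, from left to right, this step is a retro-Diels-Alder loss of dinitrogen from a 3,6-dihydropyridazine to a diene. The reactant `Fc1ccccc1[C@H:5]1[CH:8]=[CH:7][CH2:2][N:9]=[N:4]1` is a six-membered ring made up of C5, C8, C7, C2, N9 and N4, with C8-C7 and N9-N4 drawn as its double bonds. C5 is the one stereocentre drawn in it, and the fluorine stands on the aryl carbon next to the one bonded to C5. The product side holds two molecules. One is the diene `Fc1ccccc1/[CH:5]=[CH:8]\[CH:7]=[CH2:2]`, an open chain of four carbons with the aryl group at its C5 end and the C5-C8 double bond drawn Z; C5 is no stereocentre there. The other is dinitrogen, `[N:9]#[N:4]`. Two bonds break, C5-N4 and C2-N9. C5-C8 rises to a double bond, C7-C2 rises to a double bond, and C8-C7 drops to a single bond, while N9-N4 rises to a triple bond. No pair of atoms left unbonded in the reactant is bonded on the product side. By reaction energy is meant the difference between the separate, relaxed molecules of the two sides; the geometries come from B3LYP-D3(BJ)/def2-SVP and stay the same at both levels; electronic energies in the gas phase are used throughout. At B3LYP-D3(BJ)/def2-SVP this step's reaction energy is -35.9 kcal/mol; at ωB97M-V/def2-TZVP it is -39.3 kcal/mol, a shift of -3.4 kcal/mol. For this class (345 counted steps), shifts run from -6.5 kcal/mol to -3.4 kcal/mol in eight cases of ten, with a median of -5.0 kcal/mol; this step, one of those counted, lies at the upper end of that span. With a further step of this class in hand, take 5.0 kcal/mol off its reaction energy at B3LYP-D3(BJ)/def2-SVP to estimate the one at ωB97M-V/def2-TZVP, give or take 1.6 kcal/mol, as far as that span reaches from the median; it is the shift's spread that the margin measures: how near either level comes to the true value is another matter. Worked on this step, -35.9 kcal/mol less 5.0 kcal/mol makes -40.9 kcal/mol; at ωB97M-V/def2-TZVP the calculation gives -39.3 kcal/mol; 1.6 kcal/mol apart, inside the margin.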